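`[N-:2]=[N+:3]=[O:1].CC(C)(C)[CH:4]=[CH2:8]`

The alkene carries a tert-butyl group on C4, C8 is a bare methylene end, and the other partner is nitrous oxide, with N2 and O1 at its two ends: `[N-:2]=[N+:3]=[O:1].CC(C)(C)[CH:4]=[CH2:8]>>CC(C)(C)[C@H:4]1[N:2]=[N:3][O:1][CH2:8]1`. Two new bonds form, O1-C8 and N2-C4. C8-C4 drops to a single bond, and so does O1-N3. The product is a ring of five atoms, with the tert-butyl group still on C4.

As drawn, from left to right, this step is a 1,3-dipolar cycloaddition of nitrous oxide to an alkene.

From these structures one would expect a reluctant reaction. The forecaster reasoned that nitrous oxide should be a poor dipole, stable and weakly polarizable. It reasoned that an alkene bearing only alkyl groups should offer no strong pairing to help. The forecaster thought the tert-butyl group on C4 would add some cost to the barrier. On the energy of the whole step, the forecaster reasoned that trading two pi bonds for two sigma bonds should release energy. It thought the weak nitrogen-oxygen single bond in the ring should give part of that back. The forecaster expected a reaction energy on the negative side.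

Now to the numbers: energies are given in electronic energy at ωB97M-V/def2-TZVP//B3LYP-D3(BJ)/def2-SVP in the gas phase and a barrier is counted from the separated molecules, unless something else is named. The saddle point stands at a barrier of 29.1 kcal/mol above the separated molecules, in electronic energy at ωB97M-V/def2-TZVP//B3LYP-D3(BJ)/def2-SVP in the gas phase. The blind forecast of 34.0 kcal/mol for the barrier in electronic energy above the separated molecules at ωB97M-V/def2-TZVP//B3LYP-D3(BJ)/def2-SVP in the gas phase lies 4.9 kcal/mol over the calculated value.

The same saddle point can be quoted in other kinds of energy. With zero-point energy the step shows a barrier of 30.2 kcal/mol above the separated molecules, in electronic energy with zero-point energy at ωB97M-V/def2-TZVP//B3LYP-D3(BJ)/def2-SVP in the gas phase. Enthalpy gives a barrier of 29.3 kcal/mol above the separated molecules, in enthalpy at ωB97M-V/def2-TZVP//B3LYP-D3(BJ)/def2-SVP in the gas phase. The free energy of activation is the free-energy gap between the starting molecules and the saddle point, the quantity that sets the rate of a step. Here the step shows a barrier of 41.2 kcal/mol above the separated molecules, in free energy (harmonic, 1 atm) at ωB97M-V/def2-TZVP//B3LYP-D3(BJ)/def2-SVP in the gas phase. Treating the low modes differently gives a barrier of 41.4 kcal/mol above the separated molecules, in free energy (low modes after Grimme, 1 atm) at ωB97M-V/def2-TZVP//B3LYP-D3(BJ)/def2-SVP in the gas phase. A change of standard state gives a barrier of 39.3 kcal/mol above the separated molecules, in free energy (harmonic, 1 M) at ωB97M-V/def2-TZVP//B3LYP-D3(BJ)/def2-SVP in the gas phase. With both changes the figure is a barrier of 39.5 kcal/mol above the separated molecules, in free energy (low modes after Grimme, 1 M) at ωB97M-V/def2-TZVP//B3LYP-D3(BJ)/def2-SVP in the gas phase.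

The count can also start elsewhere, from the complex that the two molecules form on the way in. From there the step shows a barrier of 31.5 kcal/mol above the complex of the two partners, in electronic energy at ωB97M-V/def2-TZVP//B3LYP-D3(BJ)/def2-SVP in the gas phase. The same start gives a barrier of 35.3 kcal/mol above the complex of the two partners, in free energy (harmonic, 1 M) at ωB97M-V/def2-TZVP//B3LYP-D3(BJ)/def2-SVP in the gas phase. Counted from the complex of the two partners the barrier in electronic energy at B3LYP-D3(BJ)/def2-SVP in the gas phase is 3.8 kcal/mol higher than counted from the separated molecules. One caution: in a basis of this size each partner borrows the other's basis functions once the two are close, which lowers the complex and the transition state by a few kcal/mol against the separated molecules (basis-set superposition).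

Last comes where the step leads. The step closes on a reaction energy that comes to -13.3 kcal/mol between the separate, relaxed molecules of the two sides, in electronic energy at ωB97M-V/def2-TZVP//B3LYP-D3(BJ)/def2-SVP in the gas phase. The blind forecast of -8.0 kcal/mol for the reaction energy in electronic energy between the separate, relaxed molecules of the two sides at ωB97M-V/def2-TZVP//B3LYP-D3(BJ)/def2-SVP in the gas phase lies 5.3 kcal/mol over the calculated value. The path itself shows a reaction energy that comes to -11.0 kcal/mol between the minima at the two ends of the path, in electronic energy at ωB97M-V/def2-TZVP//B3LYP-D3(BJ)/def2-SVP in the gas phase. The geometry method gives a reaction energy that comes to -5.5 kcal/mol between the minima at the two ends of the path, in electronic energy at B3LYP-D3(BJ)/def2-SVP in the gas phase.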